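On the drawing, a methyl group and a cyclobutyl group sit on neighbouring ring carbons, right next to the two ring carbons from which hydrogen leaves: `C[C:6]1=[C:1](C2CCC2)[CH2:8][CH:9]=[CH:4][CH2:5]1>>C[c:6]1[c:1](C2CCC2)[cH:8][cH:9][cH:4][cH:5]1.[H][H]`. As drawn, from left to right, this step is a loss of dihydrogen from a cyclohexa-1,4-diene to an arene. The starting molecule is a six-membered carbon ring with two ring double bonds, C1-C6 and C4-C9. C1 carries the cyclobutyl group and C6 carries the methyl group. The two methylene carbons of the ring, C8 and C5, stand opposite each other: C8 is bonded to C1 and C9, and C5 is bonded to C6 and C4. C8 carries H8 and one further hydrogen, and C5 carries H5 and one further hydrogen. The C8-H8 and C5-H5 bonds break, and the new H8-H5 bond forms in the same step, giving dihydrogen as one product. The other product is a benzene ring bearing the methyl group on C6 and the cyclobutyl group on C1. C8-C1, C8-C9, C5-C6 and C5-C4 gain double-bond character. C1-C6 and C4-C9 lose double-bond character and become bonds of the arene ring. No structure was relaxed in a solvent model: each such model acts on the gas-phase geometries as they are; the barriers told here are electronic energies, all at B3LYP-D3(BJ)/def2-SVP; barriers are heights above the reactant at its lowest located minimum. This step has a barrier of 44.4 kcal/mol in a conductor-like polarizable continuum model of acetonitrile and one of 44.7 kcal/mol in the SMD (solvation model based on density) continuum model of acetonitrile, and the shift is +0.3 kcal/mol. Looking at all 117 counted steps of this class, the median shift of the barrier is +0.3 kcal/mol; eight of ten lie between +0.2 kcal/mol and +0.3 kcal/mol; this step belongs to those counted and lies at the upper edge of that span. Should a further step of the class come up, to get the barrier in the SMD model of acetonitrile, add 0.3 kcal/mol to the one in the conductor-like model of acetonitrile; the margin that goes with the estimate is 0.1 kcal/mol, the farthest that the span runs from its median; that margin is on the change of model alone. For the step at hand, 44.4 kcal/mol plus 0.3 kcal/mol gives 44.7 kcal/mol, the very value computed in the SMD model of acetonitrile, to the tenth; without the 0.3 kcal/mol of the rule the gap is 0.3 kcal/mol.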